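`N#CC[C:7]1=[C:8](Cl)[CH2:2][N:4]=[N:9][CH2:3]1>>N#CC[C:7]([C:8](Cl)=[CH2:2])=[CH2:3].[N:4]#[N:9]`

`C[Si](C)(C)[C:7]1=[C:8](Cl)[CH2:2][N:4]=[N:9][CH2:3]1>>C[Si](C)(C)[C:7]([C:8](Cl)=[CH2:2])=[CH2:3].[N:4]#[N:9]`

Taken from left to right as drawn, the one reaction is a retro-Diels-Alder loss of dinitrogen from a 3,6-dihydropyridazine to a diene and so is the other.

The cyanomethyl member and the trimethylsilyl member have the same ring on the left-hand side: a single six-membered ring with two adjacent nitrogen atoms. Its atoms run C7, C8, C2, N4, N9, C3 and back to C7, with one double bond between N4 and N9, another between C7 and C8, and a chlorine atom on C8. Each right-hand side holds two separate molecules: dinitrogen, built from N4 and N9, and an open-chain diene that carries the chlorine atom on C8. C2-N4 and C3-N9 break, which opens the ring and releases the nitrogen pair. C2-C8 and C7-C3 each rise to a double bond, C8-C7 drops to a single bond, and N9-N4 rises to a triple bond. The one group that is changed stands on C7: the cyanomethyl group in the cyanomethyl member, attached through its methylene carbon, and the trimethylsilyl group in the trimethylsilyl member, attached through silicon. On each side of each reaction, that group sits directly on C7, an atom whose bonds change. C7 is in turn next to C3, the atom that gives up N9.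

The same structures, optimised at B3LYP-D3(BJ)/def2-SVP, are used for both kinds of energy, and the harmonic frequencies come from that level; lower means further towards the negative; at 1.0 kcal/mol or less apart, two reaction energies are too close to call; for both members the reaction energy is taken between the separate, relaxed molecules of the two sides, right-hand side less left-hand side; the four reaction energies are computed at B3LYP-D3(BJ)/def2-SVP for the gas phase; each free energy is that of ideal gases at 1 atm and 298.15 K; two product molecules have more free motion than the one reactant had, and only the free energy counts that gain of entropy.

The cyanomethyl member's reaction energy in electronic energy amounts to -30.3 kcal/mol, the trimethylsilyl member's to -27.6 kcal/mol: the cyanomethyl member is lower in reaction energy by 2.7 kcal/mol.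

The cyanomethyl member has a reaction energy of -44.3 kcal/mol in free energy, the trimethylsilyl member one of -42.8 kcal/mol; the difference comes to 1.5 kcal/mol, and the lower value belongs to the cyanomethyl member.

Run the trimethylsilyl member's reaction forwards and the cyanomethyl member's backwards, on paper: the energy of that exchange is the trimethylsilyl member's reaction energy less the cyanomethyl member's.

As the kind of energy changes, the cyanomethyl member's reaction energy shifts by -14.0 kcal/mol, the trimethylsilyl member's by -15.2 kcal/mol; with its sign, the difference is +2.7 kcal/mol before and +1.5 kcal/mol after the change, 1.2 kcal/mol apart.

In this class, where 315 pairs of 253 reactions are counted, 0.4 kcal/mol is the median size of a difference's change, 14.8 kcal/mol that of a reaction energy's shift; in eight pairs out of ten the change is 0.8 kcal/mol or less; a lower member is named in electronic energy in 240 pairs; in free energy that member stays lower in 216, gives way in none, and the call is too close in 24; that count includes this pair.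

For a pair of the class that was not counted, take the difference as it stands in electronic energy and use that value in free energy: eight pairs out of ten stay within 0.8 kcal/mol; the ranking is kept in 216 of 240 ranked pairs; one reaction energy alone shifts by 14.8 kcal/mol in the median, at least double the 0.4 kcal/mol of a difference; the 0.8 kcal/mol reflects how the differences scatter, not how accurate the harmonic treatment is.

The rule, applied to this pair, misses by 1.2 kcal/mol, outside the 0.8 kcal/mol allowed; the cyanomethyl member stays the lower member, in electronic energy and in free energy.

How often such an estimate holds was counted on some computed cases of the class; for further cases it may hold less often.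

B3LYP-D3(BJ)/def2-SVP puts the electronic reaction energies too high: on the same geometries ωB97M-V/def2-TZVP gives -36.1 kcal/mol for the cyanomethyl member and -33.8 kcal/mol for the trimethylsilyl member.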